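Look at what is drawn. Both reactions start from the same aldehyde, `CC(C)(C)OC[CH:8]=[O:7]`, and a ketene: `O=[C:4]=[CH:1]F` in the fluoro member and `O=[C:4]=[CH:1]C(F)(F)F` in the trifluoromethyl member. The one group that varies sits on C1, the end carbon of the ketene, and C1 is itself a reacting atom. C1 picks up the aldehyde carbon C8, and the central ketene carbon C4, right next to the group, picks up the aldehyde oxygen O7. C1-C8 and C4-O7 are the two new bonds. The product `CC(C)(C)OC[C@@H]1OC(=O)[C@@H]1F` carries a four-membered lactone ring.

The forecaster pictured the aldehyde oxygen moving onto C4 while negative charge would gather on C1. It reasoned that the trifluoromethyl group would pull density out of C1 and C4, and that this would make C4 a better target for the oxygen. It expected that group to help carry the charge on C1 as well. The forecaster expected the lone pairs of fluorine to push density back toward C1 and partly cancel the pull of that atom. The forecaster concluded that the trifluoromethyl member would have the lower barrier, and it guessed how wide the gap would be.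

Unless something else is named, an energy here is an electronic energy at ωB97M-V/def2-TZVP on geometries from B3LYP-D3(BJ)/def2-SVP in the gas phase, and a barrier is counted from the separated molecules. On the ranking of the two members, the blind forecast that the trifluoromethyl member would have the lower barrier does not hold: the barrier in electronic energy above the separated molecules at ωB97M-V/def2-TZVP//B3LYP-D3(BJ)/def2-SVP in the gas phase for the trifluoromethyl member, 23.2 kcal/mol, is higher than that for the fluoro member, 10.9 kcal/mol. The blind forecast of 3.0 kcal/mol for the gap by which the trifluoromethyl member would lie below the other, both barriers taken in electronic energy above the separated molecules at ωB97M-V/def2-TZVP//B3LYP-D3(BJ)/def2-SVP in the gas phase, came out 15.3 kcal/mol too large. Going from the fluoro group on C1 to the trifluoromethyl group, the barrier in electronic energy above the separated molecules at ωB97M-V/def2-TZVP//B3LYP-D3(BJ)/def2-SVP in the gas phase of the trifluoromethyl member lies 12.3 kcal/mol above that of the fluoro member.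

The change was made on C1, and the new bond at that atom is C1-C8. That is the place to start at the transition states. The bond orders are of Wiberg's kind, in the IAO basis, at B3LYP-D3(BJ)/def2-SVP. In the optimised structures, C1-C8 at the transition state of the trifluoromethyl member, 2.27 Å, is shorter than that bond at the transition state of the fluoro member, 2.32 Å. On bond order, C1-C8 has covered 25% of the way to its product bond order at the transition state of the fluoro member, and C1-C8 has covered 30% of the way to its product bond order at the transition state of the trifluoromethyl member.

Now the neighbouring atom. C4 stands next to the group, and the other new bond starts there. Across the pair, C4-O7 at the transition state of the trifluoromethyl member, 1.77 Å, is shorter than that bond at the transition state of the fluoro member, 1.88 Å. Counted in bond order, the share of its change in bond order that C4-O7 has made at the transition state of the fluoro member, 33%, is smaller than that at the transition state of the trifluoromethyl member, 43%. Seen along the whole path, the transition state is early in both members.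

At the end of the step stand the two lactones, and the reaction energy in electronic energy between the separate, relaxed molecules of the two sides at ωB97M-V/def2-TZVP//B3LYP-D3(BJ)/def2-SVP in the gas phase for the trifluoromethyl member, -33.1 kcal/mol, is higher than that for the fluoro member, -46.8 kcal/mol. As a second look at the two barriers, the barrier in electronic energy above the separated molecules at B3LYP-D3(BJ)/def2-SVP in the gas phase for the trifluoromethyl member, 18.4 kcal/mol, is higher than that for the fluoro member, 6.6 kcal/mol.

Does the C4-O7 distance at the transition state go along with the barrier in this pair?

In this pair the lower barrier in electronic energy above the separated molecules at ωB97M-V/def2-TZVP//B3LYP-D3(BJ)/def2-SVP in the gas phase goes with the longer C4-O7 distance at the transition state.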